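`CO[B:1](OC)[CH2:4]/[CH:7]=[CH:8]\C.FC(F)[CH:9]=[O:2]`

C8-C9 and B1-O2 have to form and C4-B1 has to break in the reaction `CO[B:1](OC)[CH2:4]/[CH:7]=[CH:8]\C.FC(F)[CH:9]=[O:2]>>CO[B:1](OC)[O:2][C@@H:9](C(F)F)[C@H:8](C)[CH:7]=[CH2:4]`. As drawn, from left to right, this step is an allylboration of an aldehyde. In the boron compound, B1 carries two methoxy groups and the methylene carbon C4. C4 is bonded to C7, and C7 is joined by a double bond to C8, which bears a methyl group and one hydrogen. As drawn, C4 and that methyl group stand cis across the double bond. The other molecule is difluoroacetaldehyde: its carbonyl carbon C9 bears one hydrogen and a difluoromethyl group, and its carbonyl oxygen O2 has C9 as its sole neighbour. At the boron end, B1-O2 forms and C4-B1 breaks, so B1 exchanges C4 for O2. At the carbon end, C8-C9 forms. The carbon that bonds to C9 is thus C8, the alkene carbon with the methyl group, and C4 stays unattached to C9. In the same step, C7-C4 rises to a double bond, C8-C7 drops to a single bond and O2-C9 drops to a single bond. At the saddle point of the calculation, the reacting atoms B1, O2, C9, C8, C7 and C4 form a ring of six atoms with a boat shape. The product has a new link from C8 to C9 and a new link from B1 to O2: B1 now bears three oxygen atoms, C4 and C7 make up a terminal vinyl group on C8, and C8 and C9 are both stereocentres. Barriers from the complex of the two partners, in electronic energy, in the gas phase, on geometries optimised at B3LYP-D3(BJ)/def2-SVP. Counted from the separated molecules this step's barrier at B3LYP-D3(BJ)/def2-SVP is 0.2 kcal/mol: the two first bind to a complex 9.1 kcal/mol below them, and it is from that complex that the climb to the saddle point starts; so the barriers here count from it. One caution: in a basis of this size each partner borrows the other's basis functions once the two are close, which lowers the complex and the transition state by a few kcal/mol against the separated molecules (basis-set superposition). The barrier of this step: 9.3 kcal/mol at B3LYP-D3(BJ)/def2-SVP; 12.7 kcal/mol at B3LYP-D3(BJ)/def2-TZVP; the move, +3.4 kcal/mol. In its class, 112 steps computed alike, the same change comes to +3.2 kcal/mol in the median and to between +2.5 kcal/mol and +3.6 kcal/mol in eight of ten: this step lies inside that span. What to allow for on a next step of this class computed alike: 0.7 kcal/mol around the barrier at B3LYP-D3(BJ)/def2-SVP with the class's median added, as in eight of ten or more of these steps. On this step itself 9.3 kcal/mol with the median added gives 12.5 kcal/mol, 0.2 kcal/mol from the 12.7 kcal/mol at B3LYP-D3(BJ)/def2-TZVP: within that allowance; with nothing added the two barriers lie 3.4 kcal/mol apart; this step is itself among the 112 steps counted.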